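In `C[C@H](C(F)(F)F)[CH:3]=[O+:7][BH3-:9]>>C[C@H](C(F)(F)F)[CH2:3][O:7][BH2:9]` I have to make H9-C3 and break B9-H9.

The step drawn here, read from left to right, is a hydride shift from boron to carbon in the Lewis adduct of a borane and a carbonyl compound.

I read the left side. C3 carries one hydrogen and a double bond to O7. O7 has a positive formal charge. B9 has a negative formal charge and holds three hydrogens, H9 among them. O7 and B9 are joined by a single bond. The neighbour of C3 is a stereocentre with a methyl group and a trifluoromethyl group.

I read the right side. C3 now holds the former H9 and its old hydrogen. C3-O7 drops to a single bond. B9 is neutral and keeps two hydrogens. Both formal charges are gone. The stereocentre is drawn alike on both sides.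

I count neighbours. C3 has three on the left: its hydrogen, O7 and the stereocentre. It has four on the right, with H9 added. B9 has four on the left and three on the right. O7 has two on both sides, C3 and B9. So H9 is the one atom that changes partner.

That is what the drawings give me. They leave open the place of the transition state and the energy of the path. I settle my terms now. Energies are given in electronic energy at B3LYP-D3(BJ)/def2-SVP in the gas phase, unless something else is named, and a barrier is counted from the minimum at the reactant end of the path. By bond order is meant the Wiberg bond order in the IAO basis, by charge the IAO charge.

I take the saddle point next. Where does the transition state lie? The transition state lies at 5% of the stretch of the path in which the bonds change. How far have the bond changes come there? Judged by how far the bond changes have come at the transition state, 7% on average (under 40% early, over 60% late), the transition state is early; the per cent of the stretch says where it lies on the way, which is another measure. How high is the barrier? The climb comes out as a barrier of 14.9 kcal/mol in electronic energy above the minimum at the reactant end of the path at B3LYP-D3(BJ)/def2-SVP in the gas phase. Beside it stands a barrier of 13.2 kcal/mol in electronic energy above the minimum at the reactant end of the path at ωB97M-V/def2-TZVP//B3LYP-D3(BJ)/def2-SVP in the gas phase. I commit to that and move on. Along the path the bonds change in one stage.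

Now I walk the path from the reactant end. I watch H9 and its two partners, C3 and B9. In the calculation, at 2% of the stretch of the path in which the bonds change the electronic energy at B3LYP-D3(BJ)/def2-SVP in the gas phase is 14.9 kcal/mol above the minimum at the reactant end of the path, with H9-C3 at 2.09 Å (bond order 0.06), B9-H9 at 1.24 Å (0.88). I stay with H9-C3 and B9-H9 and move on along the path. Then, at 76% of that stretch the energy is -11.1 kcal/mol, with H9-C3 at 1.13 Å (bond order 0.80), B9-H9 at 1.75 Å (0.11). The point at 76% of that stretch is not the path's end: its energy stands 30.3 kcal/mol above the minimum at the product end of the path. The calculation gives a reaction energy of -41.4 kcal/mol in electronic energy between the minima at the two ends of the path at B3LYP-D3(BJ)/def2-SVP in the gas phase.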